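`CCS(=O)(=O)[N:5]=[S@:8](CC)[CH2:6][CH3:3]`

Study notes, sulfilimine step. N5 carries an ethylsulfonyl group and is drawn double to S8. S8 bears two ethyl groups. One of them is joined to S8 through C6, its methyl end is C3, and H3 is one of the hydrogens on C3. As drawn: `CCS(=O)(=O)[N:5]=[S@:8](CC)[CH2:6][CH3:3]>>[CH2:3]=[CH2:6].CCS(=O)(=O)[NH:5][S:8]CC`. As drawn, from left to right, this step is a syn elimination of a sulfilimine over five centres, the nitrogen taking the beta hydrogen, giving an alkene and a sulfenamide. Reading across the arrow, H3-N5 forms, H3-C3 breaks, C6-S8 breaks, and C3-C6 rises to a double bond.

The forecaster reasoned that the barrier would be set mainly by the cost of breaking a strong carbon-hydrogen bond and a carbon-sulfur bond in concert. It reasoned that the forming bonds would pay this back only in part at the saddle point. The sulfonyl group on N5 should slow the proton transfer somewhat, but N5 should still be a good internal base. The forecaster thought the carbon-sulfur bond to a positively polarized sulfur weak. It expected a barrier below that of a simple sulfoxide ethyl elimination. On the reaction energy, the forecaster reasoned that two single bonds would be traded for a pi bond and H3-N5. It expected the strong sulfur-nitrogen double bond to be downgraded to a single bond. The ethylene should get no help from alkyl groups, and the step was expected to be uphill in electronic energy.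

Now the energies. Unless something else is named, an energy here is an electronic energy at ωB97M-V/def2-TZVP on geometries from B3LYP-D3(BJ)/def2-SVP in the gas phase and a barrier is counted from the reactant at its lowest located minimum. Starting from the bare electronic energy, the calculation finds a barrier of 34.0 kcal/mol in electronic energy above the reactant at its lowest located minimum at ωB97M-V/def2-TZVP//B3LYP-D3(BJ)/def2-SVP in the gas phase. The blind forecast of 28.0 kcal/mol for the barrier in electronic energy above the reactant at its lowest located minimum at ωB97M-V/def2-TZVP//B3LYP-D3(BJ)/def2-SVP in the gas phase proved 6.0 kcal/mol too low.

Next on the ladder stands a barrier of 30.7 kcal/mol in electronic energy with zero-point energy above the reactant at its lowest located minimum at ωB97M-V/def2-TZVP//B3LYP-D3(BJ)/def2-SVP in the gas phase. The enthalpy of activation is the enthalpy difference between the saddle point and the reactant, which brings in zero-point and thermal energy on both sides. Here that quantity is a barrier of 30.3 kcal/mol in enthalpy above the reactant at its lowest located minimum at ωB97M-V/def2-TZVP//B3LYP-D3(BJ)/def2-SVP in the gas phase. Harmonic treatment of the vibrations brings a barrier of 31.7 kcal/mol in free energy (harmonic, 1 atm) above the reactant at its lowest located minimum at ωB97M-V/def2-TZVP//B3LYP-D3(BJ)/def2-SVP in the gas phase. Moving to the molar standard state gives a barrier of 31.7 kcal/mol in free energy (harmonic, 1 M) above the reactant at its lowest located minimum at ωB97M-V/def2-TZVP//B3LYP-D3(BJ)/def2-SVP in the gas phase. Grimme's treatment of the low modes gives a barrier of 31.3 kcal/mol in free energy (low modes after Grimme, 1 atm) above the reactant at its lowest located minimum at ωB97M-V/def2-TZVP//B3LYP-D3(BJ)/def2-SVP in the gas phase, and with the molar standard state comes a barrier of 31.3 kcal/mol in free energy (low modes after Grimme, 1 M) above the reactant at its lowest located minimum at ωB97M-V/def2-TZVP//B3LYP-D3(BJ)/def2-SVP in the gas phase.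

Every count so far began at the reactant's lowest minimum. The minimum at the reactant end of the path is a starting point of its own. From there the count yields a barrier of 29.9 kcal/mol in electronic energy above the minimum at the reactant end of the path at ωB97M-V/def2-TZVP//B3LYP-D3(BJ)/def2-SVP in the gas phase.

Where the step leads. The path ends with a reaction energy of -3.4 kcal/mol in electronic energy between the minima at the two ends of the path at ωB97M-V/def2-TZVP//B3LYP-D3(BJ)/def2-SVP in the gas phase. Those ends also show a reaction energy of -7.5 kcal/mol in electronic energy between the minima at the two ends of the path at B3LYP-D3(BJ)/def2-SVP in the gas phase. The two sides come to a reaction energy of 4.4 kcal/mol in electronic energy between the separate, relaxed molecules of the two sides at ωB97M-V/def2-TZVP//B3LYP-D3(BJ)/def2-SVP in the gas phase. The blind forecast of 6.0 kcal/mol for the reaction energy in electronic energy between the separate, relaxed molecules of the two sides at ωB97M-V/def2-TZVP//B3LYP-D3(BJ)/def2-SVP in the gas phase proved 1.6 kcal/mol too high, which counts as a hit.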